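Take `CO[C@@]1(C)C[C@:9]2(C)[N:7]=[CH:3][C@H:6]1[N:1]=[N:4]2` and read the drawing with me. C9 carries a methyl group and sits between N4, N7 and a methylene carbon. C6 carries one hydrogen and sits between N1, C3 and the quaternary carbon with its methoxy and methyl groups. Which bonds have to change? C9-N4 and N1-C6 break, and N4-N1 leaves as the triple bond of dinitrogen. In the ring left behind, C9-N7 rises to a double bond, C6-C3 rises to a double bond, and C3-N7 drops to a single bond.

What would you expect from these structures? The forecaster pictured a concerted, thermally allowed extrusion with no diradical on the way. It reasoned that the weak carbon-nitrogen bonds beside the azo group should be primed to break. The forecaster expected the developing conjugation of the azadiene to stabilise the transition state. It reasoned that the strong triple bond of dinitrogen and the conjugated product should put the products below the reactant.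

So how high is the saddle point? What follows is electronic energy at ωB97M-V/def2-TZVP on geometries from B3LYP-D3(BJ)/def2-SVP in the gas phase wherever nothing else is named, with each barrier counted from the reactant at its lowest located minimum. On that footing the calculation has a barrier in electronic energy above the reactant at its lowest located minimum at ωB97M-V/def2-TZVP//B3LYP-D3(BJ)/def2-SVP in the gas phase that comes to 10.1 kcal/mol. On the height of this climb, the blind forecast of 28.0 kcal/mol for the barrier in electronic energy above the reactant at its lowest located minimum at ωB97M-V/def2-TZVP//B3LYP-D3(BJ)/def2-SVP in the gas phase lies 17.9 kcal/mol over the calculated value.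

Now go through the kinds of energy. Zero-point energy comes next, with a barrier in electronic energy with zero-point energy above the reactant at its lowest located minimum at ωB97M-V/def2-TZVP//B3LYP-D3(BJ)/def2-SVP in the gas phase that comes to 8.2 kcal/mol. Enthalpy then brings a barrier in enthalpy above the reactant at its lowest located minimum at ωB97M-V/def2-TZVP//B3LYP-D3(BJ)/def2-SVP in the gas phase that comes to 8.5 kcal/mol. The free energy of activation is the free-energy difference between the saddle point and the reactant, the quantity that enters the rate of a step. For free energy you have a barrier in free energy (harmonic, 1 atm) above the reactant at its lowest located minimum at ωB97M-V/def2-TZVP//B3LYP-D3(BJ)/def2-SVP in the gas phase that comes to 7.9 kcal/mol. Treat the low modes after Grimme and you arrive at a barrier in free energy (low modes after Grimme, 1 atm) above the reactant at its lowest located minimum at ωB97M-V/def2-TZVP//B3LYP-D3(BJ)/def2-SVP in the gas phase that comes to 7.9 kcal/mol. The last change is the standard state, and here you have a barrier in free energy (low modes after Grimme, 1 M) above the reactant at its lowest located minimum at ωB97M-V/def2-TZVP//B3LYP-D3(BJ)/def2-SVP in the gas phase that comes to 7.9 kcal/mol.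

From where do you count? The minimum at the reactant end of the path is a starting point of its own, with a barrier in electronic energy above the minimum at the reactant end of the path at ωB97M-V/def2-TZVP//B3LYP-D3(BJ)/def2-SVP in the gas phase that comes to 10.1 kcal/mol.

And the two ends of the reaction? Between them stands a -36.7 kcal/mol reaction energy in electronic energy between the separate, relaxed molecules of the two sides at ωB97M-V/def2-TZVP//B3LYP-D3(BJ)/def2-SVP in the gas phase. The blind forecast of -42.0 kcal/mol for the reaction energy in electronic energy between the separate, relaxed molecules of the two sides at ωB97M-V/def2-TZVP//B3LYP-D3(BJ)/def2-SVP in the gas phase lies 5.3 kcal/mol under the calculated value.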